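`O[C:8](O)=[O:3].C[C:4](=O)[NH2:6]`

Two bonds have to be made, N6-C8 and C4-O3, and one has to be broken, C4-N6. The partners are `O[C:8](O)=[O:3]` and `C[C:4](=O)[NH2:6]`, and the product is `C[C:4](=O)[O:3][C:8](O)(O)[NH2:6]`.

What do the drawn structures say about the atoms involved? N6 is the amino nitrogen on the acyl carbon C4. O3 is the doubly bonded oxygen on C8. In the product N6 sits on C8, and O3 links C4 to C8, so the amino group and the acyl group have added across the carbon-oxygen double bond, where C8-O3 drops to a single bond.

What shape does the saddle point take? The reacting atoms C4, N6, C8 and O3 form a ring of four atoms there. The geometry was found at B3LYP-D3(BJ)/def2-SVP in the gas phase.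

How high is the climb, and how does the number move when the level is changed while the structures stay as optimised? A convention is needed before any energy: barriers are counted from the separated molecules; unless something else is named they are given in electronic energy, in the gas phase, at B3LYP-D3(BJ)/def2-SVP.

What does going to the other functional and basis set do? The calculation gives this answer: in electronic energy in the gas phase, the change from B3LYP-D3(BJ)/def2-SVP to ωB97M-V/def2-TZVP//B3LYP-D3(BJ)/def2-SVP raises the barrier, counted from the separated molecules, by 1.2 kcal/mol.

What does the dispersion term contribute by itself? According to the calculation, at B3LYP-D3(BJ)/def2-SVP, in electronic energy, the D3(BJ) dispersion term lowers the barrier, counted from the separated molecules, by 5.0 kcal/mol.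

Where do the barriers themselves stand? The calculation finds that, with the saddle point and the minima on both sides kept as optimised at B3LYP-D3(BJ)/def2-SVP, the barrier in electronic energy above the separated molecules in the gas phase comes to 42.0 kcal/mol at B3LYP-D3(BJ)/def2-SVP, 46.9 kcal/mol at B3LYP/def2-SVP and 43.2 kcal/mol at ωB97M-V/def2-TZVP.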